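`Fc1cc(F)cc([C@@H:2]2[CH:4]=[C:7](C(F)(F)F)[O:3]2)c1>>Fc1cc(F)cc(/[CH:2]=[CH:4]/[C:7](C(F)(F)F)=[O:3])c1`

`FC(F)(F)[C:7]1=[CH:4][C@@H:2](C2CC2)[O:3]1>>FC(F)(F)[C:7](/[CH:4]=[CH:2]/C1CC1)=[O:3]`

The pair shown is made of two reactions of a single class: from left to right as drawn, a four-electron ring opening of a 2H-oxete each time.

Same in both members: the left-hand side has a four-membered ring of O3, C2, C4 and C7, with a trifluoromethyl group on C7 and one hydrogen each on C2 and C4. The ring's double bond joins C4 and C7, and O3 bridges C7 and C2. C2 is the ring's only tetrahedral carbon and the stereocentre as drawn.

The right-hand side of each reaction is an open chain running C2, C4, C7, O3: a trifluoromethyl ketone with a carbon-carbon double bond next to its carbonyl group. There is no ring in that chain and no stereocentre, and the double bond is drawn trans, with C7 and the group on C2 on opposite sides of it.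

Bond changes, once for both: O3-C2 breaks. C7-O3 rises to a double bond, the carbonyl of the right-hand side. C4-C2 rises to a double bond. C7-C4 drops to a single bond.

The one group that is swapped stands on C2: a 3,5-difluorophenyl ring in the 3,5-difluorophenyl member, a cyclopropyl ring in the cyclopropyl member. Either way, a ring carbon of the group is bonded directly to C2, so the group sits on an atom whose bonds change, on both sides. On the left that atom is the ring carbon bonded to O3; on the right it is the end of the double bond that has no bond to C7.

The level B3LYP-D3(BJ)/def2-SVP and electronic energy are common to the four reaction energies; for both members the reaction energy is taken between the reactant and the product, each at its lowest located minimum, right-hand side less left-hand side; the same structures, those optimised in the gas phase, are used in both media; lower means more negative or less positive, and a lower member is named only where the two differ by more than 1.0 kcal/mol.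

The reaction energies in the gas phase are -32.5 kcal/mol (the 3,5-difluorophenyl member) and -30.8 kcal/mol (the cyclopropyl member), so that the 3,5-difluorophenyl member lies 1.7 kcal/mol lower.

Taken in a conductor-like polarizable continuum model of toluene, the reaction energy is -33.2 kcal/mol in the 3,5-difluorophenyl member's case and -31.5 kcal/mol in the cyclopropyl member's; the difference comes to 1.7 kcal/mol, and the lower value belongs to the 3,5-difluorophenyl member.

The difference, the cyclopropyl member's reaction energy less the 3,5-difluorophenyl member's, is what a formal exchange would cost or give: the cyclopropyl member's reaction forwards together with the 3,5-difluorophenyl member's backwards.

The shifts from the gas phase to the conductor-like model of toluene are -0.7 kcal/mol (the 3,5-difluorophenyl member) and -0.7 kcal/mol (the cyclopropyl member): the difference stays at +1.7 kcal/mol, the same to the tenth.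

From 264 reactions of this class 368 pairs were formed and counted: a reaction energy shifts by 0.5 kcal/mol in the median, a difference by 0.3 kcal/mol (sizes only); eight in ten differences change by 0.6 kcal/mol at most; 303 pairs can be ranked in the gas phase, and in the conductor-like model of toluene the ranking is unchanged in 295, reversed in none and lost, as too close, in 8; this pair is part of that count.

For a pair of the class that was not counted, the difference in the gas phase is kept as the estimate in the conductor-like model of toluene, with 0.6 kcal/mol either way covering eight cases out of ten; the ranking is kept in 295 of 303 ranked pairs; single reaction energies are shifted more, but less than twice as much: 0.5 kcal/mol against 0.3 kcal/mol in the median; the counts compare one setting with the other and give no verdict on the continuum model.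

The rule holds exactly here: the difference is the same to the tenth at both settings; in the gas phase as in the conductor-like model of toluene, the lower reaction energy belongs to the 3,5-difluorophenyl member.

How often such an estimate holds was counted on some computed cases of the class; for further cases it may hold less often.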